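A: How high is the barrier to this step? As drawn: `c1nc(N(C([C@H](Oc2ccccc2)C)=O)C[CH:2]=[CH2:9])[c:7]c(-c2c(-c3ccc(F)cc3)noc2C(C)C)c1>>O([C@H](C)C(=O)N1c2nccc(-c3c(onc3-c3ccc(F)cc3)C(C)C)[c:7]2[CH2:9][CH:2]C1)c1ccccc1`

B: Name it before we weigh it.

A: The reaction is a six-membered ring closure by an aryl radical onto an allyl group.

B: Which bonds change?

A: C9-C7 forms. C7 is the ring carbon of the pyridine that carries the radical, and C9 is the terminal methylene carbon of the allyl group. C9-C2 becomes single, and the radical sits on C2 in the product.

B: What stands next to the reacting atoms?

A: C7 lies between the ring carbon bearing the isoxazole ring and the ring carbon bearing the amide nitrogen. That nitrogen holds the allyl group through its methylene carbon, the neighbour of C2, and also carries an acyl group with a phenoxy substituent.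

B: How close do C7 and C9 come at the transition state? And how far has C9-C2 stretched there?

A: The transition state shows C9-C7 at 2.37 Å in the transition structure and a C9-C2 distance of 1.34 Å in the transition state.

B: What do those stand against?

A: The computation finds a C9-C2 length of 1.32 Å at the reactant end of the path and a C9-C2 distance of 1.49 Å in the path's last minimum. Beside these stands a C9-C7 distance of 1.51 Å at the product end.

B: Now the energy. How high is it?

A: For the energies, the zero is the path's first minimum, with gas-phase electronic energy. The neural network potential OrbMol v2 produced the coordinates and energies. The calculation yields a 2.8 kcal/mol barrier. The path was traced from one initial conformer.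

B: And where does the step finish?

A: For the whole step there is a reaction energy that comes to -41.8 kcal/mol between the two end minima. The potential imitates ωB97M-V with def2-TZVPD.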